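In `CCO[C:3](=[O:5])[N:8](C)[Si:7](C)(C)C>>CCO/[C:3]([O:5][Si:7](C)(C)C)=[N:8]\C` you have two bonds to deal with: Si7-O5 has to form and Si7-N8 has to break. What else changes? Look at C3, which carries the ethoxy group, O5 and N8. N8-C3 rises to a double bond and C3-O5 drops to a single bond. N8 keeps its methyl group, and Si7 keeps its three methyl groups. Where does the silyl group end up? On O5, and you can see that O5 and N8 are both bonded to C3 on each side of the arrow. The step drawn here, read from left to right, is a 1,3-shift of a silyl group from nitrogen to oxygen.

The saddle point and the minima on both sides were optimised at B3LYP-D3(BJ)/def2-SVP in the gas phase. Every other level here is a single point on those structures. How high is the barrier of this step? And how far does that number differ from level to level? One convention comes first: unless something else is named, an energy here is an electronic energy at B3LYP-D3(BJ)/def2-SVP in the gas phase, and a barrier is counted from the reactant at its lowest located minimum.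

Take the shifts now, each counted from the level of the optimisation. What does a change of the basis set alone do? In electronic energy in the gas phase, the change from B3LYP-D3(BJ)/def2-SVP to B3LYP-D3(BJ)/def2-TZVP//B3LYP-D3(BJ)/def2-SVP moves the barrier, counted from the reactant at its lowest located minimum, by 0.6 kcal/mol, which counts as about the same. And a change of the functional alone, on the same basis set as the optimisation? In electronic energy in the gas phase, the change from B3LYP-D3(BJ)/def2-SVP to ωB97X-D/def2-SVP//B3LYP-D3(BJ)/def2-SVP moves the barrier, counted from the reactant at its lowest located minimum, by 0.1 kcal/mol, which counts as about the same. Now change both at once. In electronic energy in the gas phase, the change from B3LYP-D3(BJ)/def2-SVP to ωB97X-D/6-311+G(d,p)//B3LYP-D3(BJ)/def2-SVP raises the barrier, counted from the reactant at its lowest located minimum, by 1.3 kcal/mol. Then take another functional with that same basis set. In electronic energy in the gas phase, the change from B3LYP-D3(BJ)/def2-SVP to M06-2X/6-311+G(d,p)//B3LYP-D3(BJ)/def2-SVP moves the barrier, counted from the reactant at its lowest located minimum, by 1.0 kcal/mol, which counts as about the same.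

Now for the barriers themselves, in the same order. The saddle point as optimised carries a 23.9 kcal/mol barrier in electronic energy above the reactant at its lowest located minimum at B3LYP-D3(BJ)/def2-SVP in the gas phase. The first single point gives the step a 23.3 kcal/mol barrier in electronic energy above the reactant at its lowest located minimum at B3LYP-D3(BJ)/def2-TZVP//B3LYP-D3(BJ)/def2-SVP in the gas phase. With the second, the calculation has a 23.9 kcal/mol barrier in electronic energy above the reactant at its lowest located minimum at ωB97X-D/def2-SVP//B3LYP-D3(BJ)/def2-SVP in the gas phase. The third single point gives you a 25.2 kcal/mol barrier in electronic energy above the reactant at its lowest located minimum at ωB97X-D/6-311+G(d,p)//B3LYP-D3(BJ)/def2-SVP in the gas phase. The fourth gives the step a 24.9 kcal/mol barrier in electronic energy above the reactant at its lowest located minimum at M06-2X/6-311+G(d,p)//B3LYP-D3(BJ)/def2-SVP in the gas phase.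

That leaves the two ends of the path. What separates them? Keep the same order of levels. The optimised structures carry an 11.7 kcal/mol reaction energy in electronic energy between the separate, relaxed molecules of the two sides at B3LYP-D3(BJ)/def2-SVP in the gas phase. The first single point gives a 9.9 kcal/mol reaction energy in electronic energy between the separate, relaxed molecules of the two sides at B3LYP-D3(BJ)/def2-TZVP//B3LYP-D3(BJ)/def2-SVP in the gas phase. Next you meet a 13.0 kcal/mol reaction energy in electronic energy between the separate, relaxed molecules of the two sides at ωB97X-D/def2-SVP//B3LYP-D3(BJ)/def2-SVP in the gas phase. Then comes a 13.1 kcal/mol reaction energy in electronic energy between the separate, relaxed molecules of the two sides at ωB97X-D/6-311+G(d,p)//B3LYP-D3(BJ)/def2-SVP in the gas phase. The fourth single point gives the step an 11.6 kcal/mol reaction energy in electronic energy between the separate, relaxed molecules of the two sides at M06-2X/6-311+G(d,p)//B3LYP-D3(BJ)/def2-SVP in the gas phase.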